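`O=C[C:2]1=[CH:5][C@H:3](c2ccccc2)[N:9]=[N:7][CH2:6]1>>O=C[C:2](/[CH:5]=[CH:3]/c1ccccc1)=[CH2:6].[N:9]#[N:7]`

`F[C:2]1=[CH:5][C@@H:3](c2ccccc2)[N:9]=[N:7][CH2:6]1>>F[C:2](/[CH:5]=[CH:3]/c1ccccc1)=[CH2:6].[N:9]#[N:7]`

The pair shown is made of two reactions of a single class: from left to right as drawn, a retro-Diels-Alder loss of dinitrogen from a 3,6-dihydropyridazine to a diene each time.

Both the formyl member and the fluoro member have the same ring frame on the left-hand side: a six-membered ring of C2, C5, C3, N9, N7 and C6, with a phenyl group on C3. On the right-hand side of each reaction stand two molecules: dinitrogen, made of N7 and N9, and an open-chain diene whose carbon chain runs from C6 through C2 and C5 to C3. C3-N9 and C6-N7 break, and the ring is gone. C3-C5 rises to a double bond, and so does C2-C6. C5-C2 drops to a single bond. N7-N9 rises to a triple bond. The one group that is changed stands on C2: a formyl group in the formyl member, a fluorine atom in the fluoro member. It is therefore on an atom whose own bonds C2-C6 and C5-C2 change, and next to C6, one end of a bond that breaks. C3, the end of the other bond that breaks, is further off. On the right-hand side the group stands on the same carbon, now between the methylene end C6 and C5.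

Reaction energies are ranked with their signs, the more negative being the lower, and not ranked at 1.0 kcal/mol or less apart; the level B3LYP-D3(BJ)/def2-SVP and the gas phase are common to the four reaction energies; the four numbers rest on the structures optimised at B3LYP-D3(BJ)/def2-SVP, on which the harmonic frequencies are computed at the same level; right-hand side less left-hand side, taken between the separate, relaxed molecules of the two sides: that is either member's reaction energy; zero-point correction means adding, for each molecule, the energy that its harmonic vibrations keep at absolute zero.

The reaction energies in electronic energy are -36.0 kcal/mol (the formyl member) and -39.9 kcal/mol (the fluoro member): a difference of 3.9 kcal/mol, and the fluoro member lies lower.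

In the zero-point-corrected energy the reaction energy of the formyl member is -39.9 kcal/mol and that of the fluoro member -43.8 kcal/mol; the two differ by 3.9 kcal/mol, with the fluoro member the lower.

The difference, the fluoro member's reaction energy less the formyl member's, is itself a reaction energy: that of a formal exchange, the fluoro member's reaction run forwards and the formyl member's run backwards.

The step from electronic energy to the zero-point-corrected energy changes the reaction energy of the formyl member by -3.9 kcal/mol and that of the fluoro member by -3.9 kcal/mol; the difference is -3.9 kcal/mol both times: unchanged to the tenth.

In this class, where 315 pairs of 253 reactions are counted, a reaction energy shifts by 4.0 kcal/mol in the median, a difference by 0.2 kcal/mol (sizes only); eight in ten differences change by 0.4 kcal/mol at most; ranking is possible in electronic energy for 240 pairs: in the zero-point-corrected energy the ranking comes out the same in 230, opposite in none, too close to call in 10; that count includes this pair.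

Given a further pair from this class, take the difference in the zero-point-corrected energy to be its value in electronic energy: within 0.4 kcal/mol of that value eight times out of ten; the lower member stays the lower in 230 of 240 pairs that can be ranked; one reaction energy alone shifts by 4.0 kcal/mol in the median, at least double the 0.2 kcal/mol of a difference; whether the harmonic treatment is right in itself, these counts do not say.

The rule holds exactly here: the difference is the same to the tenth at both settings; the ranking is the same both times: the fluoro member lies lower in electronic energy and in the zero-point-corrected energy.

How often such an estimate holds was counted on some computed cases of the class; for further cases it may hold less often.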